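How high is the barrier for this amide bond to turn? Begin with the drawing, and keep the question in mind.

`c1(C)c(ccc(S(=O)(=O)N2[CH2:6][C@H:5]([C:3](=[O:4])[N:7]([CH3:2])[CH:1]3CCN(CC3)C)c3ccccc23)c1C)OC`

The moving part is C3-N7. No bond forms or breaks: this is a rotation about the bond from carbon to nitrogen of a tertiary amide. You find C3 bearing O4 and C5, and C5 belongs to the ring of the sulfonylated indoline, where it is bonded to C6. N7 bears the methyl carbon C2 and also C1, a ring carbon of the methylated piperidine. The side of O4 is held by C1 at the start and by C2 at the end. Both geometries and energies were obtained with OrbMol v2, a neural network potential.

The forecast came first, from a forecaster who had the drawing, the kind of step and a note on the starting form, and no number. The forecaster reasoned that C3-N7 had partial double-bond character, and that turning it meant breaking the overlap between the nitrogen lone pair and the carbonyl. With nothing around the molecule in the gas phase to stabilise the polar form, the barrier was placed toward the lower part of the usual range for tertiary amides, and crowding on both sides of the amide, from branched C5 and from ring carbon C1, was taken to strain the start and ease at the saddle point, pulling the figure down a little further. C1 beside the small O4 and methyl C2 facing C5 looked like the comfortable arrangement, while at the end C1 pressed against C5, and the forecaster judged that penalty mild, as that ring carbon could turn its lone hydrogen inward. At the transition state, the reasoning went, resonance was lost and the nitrogen pyramidalised, leaving C3-N7 near a single bond, and bulky groups were not thought to shorten it.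

What does the climb cost? The scale is gas-phase electronic energy, from the starting form. The calculation finds a climb of 17.1 kcal/mol to the saddle point. The barrier comes from one starting conformer. For the barrier the forecast stood at 16.0 kcal/mol, 1.1 kcal/mol too low. And the far side? The second minimum sits 2.2 kcal/mol above the first, and that leaves 14.9 kcal/mol for the reverse step. The guess for end minus start, 1.5 kcal/mol, came out 0.7 kcal/mol too low. OrbMol v2 aims to copy ωB97M-V with def2-TZVPD.

What happens at the axis? At the saddle point C3-N7 comes to 1.44 Å; it is 1.36 Å at the start and 1.36 Å at the end. The forecast of 1.45 Å for the axis at the transition state proved 0.01 Å too long. How do the groups on it travel? The torsion angle O4-C3-N7-C2 passes from about 170° at the start to 72° at the saddle point and to about 5° at the end. At the start the torsion O4-C3-N7-C1 is about 0°, at the transition state -57°, at the end about -165°. At the transition state C1 and C2 straddle the carbonyl plane and lean toward O4. At the start the total of the bond angles around N7 is 359°, at the transition state about 335°, at the end 359°. C5-C3 turns as well on the way: the torsion C6-C5-C3-O4 reads -141° at the transition state, against about 135° at the start and about -125° at the end. C3-O4 runs from 1.22 Å through 1.20 Å at the saddle point to 1.22 Å. At the start C3-C5 is 1.53 Å, at the saddle point 1.52 Å, at the end 1.54 Å. Only one of the two ways over the top was computed.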